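I start with what is drawn. One molecule is `[cH:5]1[cH:3][cH:9]o[cH:2]1`, a five-membered ring with one oxygen. C9 and C2 sit next to that oxygen, C3 and C5 lie between them. The other molecule is `O=C/[CH:4]=[CH:1]/Cl`. Its C4 carries the aldehyde group, its C1 carries the chlorine. The product is `O=C[C@@H]1[C@@H](Cl)[C@@H]2C=C[C@H]1O2`.

Now the bonds. C9-C4 forms and C2-C1 forms. C3-C5 rises to a double bond. C9-C3 drops to a single bond, C5-C2 drops to a single bond, and C4-C1 drops to a single bond. At the transition state the reacting atoms form a ring of six atoms, endo, with the enal s-cis.

What would one expect from the structures alone? The forecaster reasoned that the oxygen ring is a reluctant partner, since its special stabilization would have to be given up. It reasoned that the aldehyde group should help the enal react. The chlorine was expected to add nothing helpful and to keep the barrier up. For the reaction energy, the forecaster argued that the gain from the new single bonds would be cut by that lost stabilization and by the bicyclic frame.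

I need a convention before any energy: barriers are counted from the separated molecules; unless something else is named they are given in electronic energy, in the gas phase, at ωB97M-V/def2-TZVP//B3LYP-D3(BJ)/def2-SVP. For the saddle point I then get a barrier in electronic energy above the separated molecules at ωB97M-V/def2-TZVP//B3LYP-D3(BJ)/def2-SVP in the gas phase that comes to 19.7 kcal/mol. On the height of the climb, the blind forecast of 19.0 kcal/mol for the barrier in electronic energy above the separated molecules at ωB97M-V/def2-TZVP//B3LYP-D3(BJ)/def2-SVP in the gas phase lies 0.7 kcal/mol under the calculated value and counts as a hit. The two sides of the reaction are joined by a -11.5 kcal/mol reaction energy in electronic energy between the separate, relaxed molecules of the two sides at ωB97M-V/def2-TZVP//B3LYP-D3(BJ)/def2-SVP in the gas phase. The blind forecast of -15.0 kcal/mol for the reaction energy in electronic energy between the separate, relaxed molecules of the two sides at ωB97M-V/def2-TZVP//B3LYP-D3(BJ)/def2-SVP in the gas phase lies 3.5 kcal/mol under the calculated value.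

That was the bare electronic number. I go on, kind by kind. Zero-point energy is the vibrational energy that a molecule keeps even in its lowest vibrational state. With it included, going from electronic energy to electronic energy with zero-point energy at B3LYP-D3(BJ)/def2-SVP in the gas phase raises the barrier, counted from the separated molecules, by 1.4 kcal/mol. Next the enthalpy: going from electronic energy to enthalpy at B3LYP-D3(BJ)/def2-SVP in the gas phase moves the barrier, counted from the separated molecules, by 0.6 kcal/mol, which counts as about the same. The saddle point then stands at a barrier in enthalpy above the separated molecules at ωB97M-V/def2-TZVP//B3LYP-D3(BJ)/def2-SVP in the gas phase that comes to 20.4 kcal/mol.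

I take the next kind in the row. Here going from electronic energy to free energy (harmonic, 1 atm) at B3LYP-D3(BJ)/def2-SVP in the gas phase raises the barrier, counted from the separated molecules, by 14.0 kcal/mol. I write down a barrier in free energy (harmonic, 1 atm) above the separated molecules at ωB97M-V/def2-TZVP//B3LYP-D3(BJ)/def2-SVP in the gas phase that comes to 33.7 kcal/mol. The low modes can be treated differently, and that yields a barrier in free energy (low modes after Grimme, 1 atm) above the separated molecules at ωB97M-V/def2-TZVP//B3LYP-D3(BJ)/def2-SVP in the gas phase that comes to 34.0 kcal/mol. The standard state is the remaining choice. In the harmonic treatment I arrive at a barrier in free energy (harmonic, 1 M) above the separated molecules at ωB97M-V/def2-TZVP//B3LYP-D3(BJ)/def2-SVP in the gas phase that comes to 31.8 kcal/mol. The same saddle point also carries a barrier in free energy (low modes after Grimme, 1 M) above the separated molecules at ωB97M-V/def2-TZVP//B3LYP-D3(BJ)/def2-SVP in the gas phase that comes to 32.1 kcal/mol.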